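Look first at what sits on the reacting atoms in `C[C@:6](c1ccc(Cl)cc1)([CH2:9][CH:8]=[CH2:5])[CH:7]=[CH2:3]>>C/[C:6](c1ccc(Cl)cc1)=[CH:7]\[CH2:3][CH2:5][CH:8]=[CH2:9]`. C6 is bonded to four carbons: a methyl group, a para-chlorophenyl group, the vinyl group C7 and C3, and the allyl group C9, C8 and C5. C3 and C5 are plain methylene ends of two terminal alkenes. Those two ends are the partners: the new bond C5-C3 forms, and C9-C6 breaks. C6-C7 rises to a double bond and C8-C9 rises to a double bond, while C7-C3 and C5-C8 each drop to a single bond. The methyl and aryl groups stay on C6.

As drawn, from left to right, this step is a Cope rearrangement.

In the calculation, the six reacting atoms form a ring with the shape of a boat.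

The forecaster reasoned that a boat should cost extra over a chair. It reasoned that the aryl group on C6 should help the transition state and bring the barrier below that of the unsubstituted parent diene. The forecaster expected a clearly exothermic step because the new C6-C7 double bond would be more substituted and conjugated with the aryl ring. Loss of the quaternary centre was thought to help as well.

The setting, unless another is named: electronic energy, ωB97M-V/def2-TZVP//B3LYP-D3(BJ)/def2-SVP, the gas phase, with a barrier measured from the reactant at its lowest located minimum.

For the climb to the boat saddle point, the calculation gives a barrier of 45.1 kcal/mol in electronic energy above the reactant at its lowest located minimum at ωB97M-V/def2-TZVP//B3LYP-D3(BJ)/def2-SVP in the gas phase.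

The blind forecast of 38.0 kcal/mol for the barrier in electronic energy above the reactant at its lowest located minimum at ωB97M-V/def2-TZVP//B3LYP-D3(BJ)/def2-SVP in the gas phase proved 7.1 kcal/mol too low.

That figure is only one way to quote this saddle point. Zero-point energy is the vibrational energy that every molecule keeps even in its lowest vibrational state. Counting it yields a barrier of 43.6 kcal/mol in electronic energy with zero-point energy above the reactant at its lowest located minimum at ωB97M-V/def2-TZVP//B3LYP-D3(BJ)/def2-SVP in the gas phase. Enthalpy comes next, with a barrier of 43.3 kcal/mol in enthalpy above the reactant at its lowest located minimum at ωB97M-V/def2-TZVP//B3LYP-D3(BJ)/def2-SVP in the gas phase. The step to free energy leads to a barrier of 44.5 kcal/mol in free energy (harmonic, 1 atm) above the reactant at its lowest located minimum at ωB97M-V/def2-TZVP//B3LYP-D3(BJ)/def2-SVP in the gas phase. A change of standard state leaves a barrier of 44.5 kcal/mol in free energy (harmonic, 1 M) above the reactant at its lowest located minimum at ωB97M-V/def2-TZVP//B3LYP-D3(BJ)/def2-SVP in the gas phase. Treating the low modes differently brings a barrier of 44.2 kcal/mol in free energy (low modes after Grimme, 1 atm) above the reactant at its lowest located minimum at ωB97M-V/def2-TZVP//B3LYP-D3(BJ)/def2-SVP in the gas phase. The same treatment with the other standard state yields a barrier of 44.2 kcal/mol in free energy (low modes after Grimme, 1 M) above the reactant at its lowest located minimum at ωB97M-V/def2-TZVP//B3LYP-D3(BJ)/def2-SVP in the gas phase.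

Now the method changes while the structures stay put. Keeping the structures of the saddle point and of the minima on both sides as B3LYP-D3(BJ)/def2-SVP gave them, the barrier in electronic energy above the reactant at its lowest located minimum in the gas phase is 35.2 kcal/mol at B3LYP-D3(BJ)/def2-SVP, 36.9 kcal/mol at B3LYP/6-31G(d), 43.0 kcal/mol at M06-2X/6-31G(d) and 45.1 kcal/mol at ωB97M-V/def2-TZVP. Taking the method that made the geometries as the reference, from B3LYP-D3(BJ)/def2-SVP to B3LYP/6-31G(d)//B3LYP-D3(BJ)/def2-SVP the barrier, counted from the reactant at its lowest located minimum, rises by 1.7 kcal/mol; both barriers are in electronic energy in the gas phase. From B3LYP-D3(BJ)/def2-SVP to M06-2X/6-31G(d)//B3LYP-D3(BJ)/def2-SVP the barrier, counted from the reactant at its lowest located minimum, rises by 7.8 kcal/mol; both barriers are in electronic energy in the gas phase.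

A surrounding medium is the last thing to vary. Going from the gas phase to a conductor-like polarizable continuum model of acetonitrile at B3LYP-D3(BJ)/def2-SVP, in electronic energy, moves the barrier, counted from the reactant at its lowest located minimum, by 0.6 kcal/mol: the two values count as about the same. Then, going from the gas phase to the SMD (solvation model based on density) continuum model of acetonitrile at B3LYP-D3(BJ)/def2-SVP, in electronic energy, moves the barrier, counted from the reactant at its lowest located minimum, by 1.0 kcal/mol: the two values count as about the same. Next, going from the gas phase to a conductor-like polarizable continuum model of toluene at B3LYP-D3(BJ)/def2-SVP, in electronic energy, moves the barrier, counted from the reactant at its lowest located minimum, by 0.3 kcal/mol: the two values count as about the same. Finally, going from the gas phase to the SMD (solvation model based on density) continuum model of toluene at B3LYP-D3(BJ)/def2-SVP, in electronic energy, moves the barrier, counted from the reactant at its lowest located minimum, by 0.6 kcal/mol: the two values count as about the same.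

That leaves the product. The path shows a -6.2 kcal/mol reaction energy in electronic energy between the minima at the two ends of the path at B3LYP-D3(BJ)/def2-SVP in the gas phase. It also shows a -3.7 kcal/mol reaction energy in electronic energy between the minima at the two ends of the path at ωB97M-V/def2-TZVP//B3LYP-D3(BJ)/def2-SVP in the gas phase. The calculation adds a -3.3 kcal/mol reaction energy in electronic energy between the reactant and the product, each at its lowest located minimum at ωB97M-V/def2-TZVP//B3LYP-D3(BJ)/def2-SVP in the gas phase.

The blind forecast of -11.0 kcal/mol for the reaction energy in electronic energy between the reactant and the product, each at its lowest located minimum at ωB97M-V/def2-TZVP//B3LYP-D3(BJ)/def2-SVP in the gas phase proved 7.7 kcal/mol too low.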